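`CC[C:2](CC=O)([CH2:5]C)[S@:6](C)=[O:8]`

Start at C2, which carries the sulfur S6 of a methyl sulfoxide, two ethyl groups and a two-carbon arm ending in an aldehyde. C5 is the methylene carbon of one of those ethyl groups and is bonded to C2. H5 is one of the hydrogens on C5, and O8 is the oxygen on S6.

The step as drawn is `CC[C:2](CC=O)([CH2:5]C)[S@:6](C)=[O:8]>>CC/[C:2](CC=O)=[CH:5]/C.C[S:6][OH:8]`. The step drawn here, read from left to right, is a sulfoxide syn elimination. Reading across the arrow, H5-O8 forms, H5-C5 breaks and C2-S6 breaks, C5-C2 rises to a double bond, and S6-O8 drops to a single bond. One molecule goes in and two come out: the unsaturated aldehyde `C/C=C(/CC)CC=O` and `CSO`.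

How high is the barrier of this step? And when a chemist quotes the barrier, which number is meant, given that one saddle point can carry several?

First the terms: energies are given in electronic energy at ωB97M-V/def2-TZVP//B3LYP-D3(BJ)/def2-SVP in the gas phase and a barrier is counted from the reactant at its lowest located minimum, unless something else is named. On that footing the calculation gives the step a barrier of 33.5 kcal/mol at ωB97M-V/def2-TZVP//B3LYP-D3(BJ)/def2-SVP in the gas phase, in electronic energy, above the reactant at its lowest located minimum.

Now go through the kinds of energy in turn. Counting the zero-point energy, the step has a barrier of 29.5 kcal/mol at ωB97M-V/def2-TZVP//B3LYP-D3(BJ)/def2-SVP in the gas phase, in electronic energy with zero-point energy, above the reactant at its lowest located minimum. Next comes a barrier of 29.6 kcal/mol at ωB97M-V/def2-TZVP//B3LYP-D3(BJ)/def2-SVP in the gas phase, in enthalpy, above the reactant at its lowest located minimum. The usual free energy figure is a barrier of 29.3 kcal/mol at ωB97M-V/def2-TZVP//B3LYP-D3(BJ)/def2-SVP in the gas phase, in free energy (harmonic, 1 atm), above the reactant at its lowest located minimum. Treating the low modes differently brings a barrier of 29.2 kcal/mol at ωB97M-V/def2-TZVP//B3LYP-D3(BJ)/def2-SVP in the gas phase, in free energy (low modes after Grimme, 1 atm), above the reactant at its lowest located minimum. The geometry's own level offers a view of the same move: at B3LYP-D3(BJ)/def2-SVP in the gas phase, free energy (harmonic, 1 atm) in place of electronic energy lowers the barrier, counted from the reactant at its lowest located minimum, by 4.2 kcal/mol.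

The standard state of a free energy is the agreed pressure or concentration at which every species is counted, and for dissolved species it is a fixed concentration. With that choice changed, the harmonic treatment gives a barrier of 29.3 kcal/mol at ωB97M-V/def2-TZVP//B3LYP-D3(BJ)/def2-SVP in the gas phase, in free energy (harmonic, 1 M), above the reactant at its lowest located minimum. The low-mode treatment gives a barrier of 29.2 kcal/mol at ωB97M-V/def2-TZVP//B3LYP-D3(BJ)/def2-SVP in the gas phase, in free energy (low modes after Grimme, 1 M), above the reactant at its lowest located minimum.

What happens if the structures stay put and only the method of getting the energy changes? Side by side, on the geometries optimised at B3LYP-D3(BJ)/def2-SVP, the saddle point's and those of the minima on both sides, the barrier in electronic energy above the reactant at its lowest located minimum in the gas phase comes to 21.5 kcal/mol at B3LYP-D3(BJ)/def2-SVP, 24.7 kcal/mol at B3LYP-D3(BJ)/6-31G(d), 32.4 kcal/mol at M06-2X/def2-TZVP, 28.3 kcal/mol at ωB97X-D/6-311+G(d,p) and 33.5 kcal/mol at ωB97M-V/def2-TZVP. Each of the others can be held against the level that produced the geometries. Taking them in turn, from B3LYP-D3(BJ)/def2-SVP to B3LYP-D3(BJ)/6-31G(d)//B3LYP-D3(BJ)/def2-SVP the barrier, counted from the reactant at its lowest located minimum, rises by 3.2 kcal/mol; both barriers are in electronic energy in the gas phase. Next, from B3LYP-D3(BJ)/def2-SVP to M06-2X/def2-TZVP//B3LYP-D3(BJ)/def2-SVP the barrier, counted from the reactant at its lowest located minimum, rises by 10.9 kcal/mol; both barriers are in electronic energy in the gas phase. Then, from B3LYP-D3(BJ)/def2-SVP to ωB97X-D/6-311+G(d,p)//B3LYP-D3(BJ)/def2-SVP the barrier, counted from the reactant at its lowest located minimum, rises by 6.8 kcal/mol; both barriers are in electronic energy in the gas phase.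

Where does the step lead? The step has a reaction energy of -4.9 kcal/mol at B3LYP-D3(BJ)/def2-SVP in the gas phase, in electronic energy, between the minima at the two ends of the path. It shows a reaction energy of 4.5 kcal/mol at ωB97M-V/def2-TZVP//B3LYP-D3(BJ)/def2-SVP in the gas phase, in electronic energy, between the minima at the two ends of the path.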